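`C[N+:6](C)([O-:4])[CH2:7][CH2:3]CC#N`

Both reactions run on the same head group. N6 carries two methyl groups, a formal positive charge and O4, which bears the formal negative charge. N6 is bonded to the methylene carbon C7, and C7 is bonded to C3, which holds the hydrogen H3 that gets moved. The drawn change is the same in both as well. H3-O4 forms, H3-C3 breaks, C7-N6 breaks, and C3-C7 rises to a double bond. One molecule goes in and two come out: `C[N:6](C)[OH:4]` in both reactions, plus an alkene.

What differs is the one group on C3. The cyanomethyl member starts from `C[N+:6](C)([O-:4])[CH2:7][CH2:3]CC#N` and gives the alkene `[CH2:7]=[CH:3]CC#N`. The isobutyl member starts from `CC(C)C[CH2:3][CH2:7][N+:6](C)(C)[O-:4]` and gives the alkene `[CH2:7]=[CH:3]CC(C)C`. The group is attached directly to a reacting atom: C3 loses H3 and ends up in the new double bond with C7. The cyano group itself stands one methylene away from C3, and the branch point of the isobutyl group stands at the same distance. N6, O4 and C7 carry the same neighbours in both molecules.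

A chemist looking at these two structures has a short list of questions. How high is the barrier in each member? What does the group on C3 do to the bonds at C3 itself? Does anything reach C7-N6, one carbon along? And where does each step end?

Start with the barrier. For the energies in this account, barriers are counted from the reactant at its lowest located minimum; unless something else is named they are given in electronic energy, in the gas phase, at ωB97M-V/def2-TZVP//B3LYP-D3(BJ)/def2-SVP. Going from the isobutyl member to the cyanomethyl member lowers the barrier in electronic energy above the reactant at its lowest located minimum at ωB97M-V/def2-TZVP//B3LYP-D3(BJ)/def2-SVP in the gas phase by 3.2 kcal/mol, from 28.8 kcal/mol to 25.6 kcal/mol.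

Now the transition states, bond by bond, beginning where the group sits. For what comes, by bond order is meant the Wiberg bond order in the IAO basis, by charge the IAO charge, at B3LYP-D3(BJ)/def2-SVP. The carbon that carries the group gives up H3 to O4. The pair to look at there is H3-C3 with H3-O4. At the transition state of the isobutyl member, H3-C3 and H3-O4 are about equally far along, and at the transition state of the cyanomethyl member, H3-C3 and H3-O4 are about equally far along. The next bond to ask about is C7-N6, the one that frees the nitrogen end from the chain: C7-N6 and H3-C3 are about equally far along at the transition state of the isobutyl member.

Placed on the path between reactant and products, the transition state is central in both members. Set side by side, the two members are about the same in the mean share of their change in bond order that the three forming and breaking bonds have made, the charge on H3, the charge on C3, the charge on C7, the charge on N6, the charge on O4 and the synchronicity, all at the transition state.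

The final comparison of barriers uses the method behind the optimised structures: the barrier in electronic energy above the reactant at its lowest located minimum at B3LYP-D3(BJ)/def2-SVP in the gas phase for the isobutyl member, 18.9 kcal/mol, is higher than that for the cyanomethyl member, 17.8 kcal/mol. That leaves where each step ends: the reaction energy in electronic energy between the separate, relaxed molecules of the two sides at ωB97M-V/def2-TZVP//B3LYP-D3(BJ)/def2-SVP in the gas phase for the isobutyl member, 6.4 kcal/mol, is lower than that for the cyanomethyl member, 8.1 kcal/mol.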